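`[c:13]1([cH:14]cc(F)c[c:12]1F)-[c:9]1[c:15](ccc(F)[cH:11]1)[O:16]c1ccc(S(=O)(Nc2ncns2)=O)cc1C#N`

A: A benzene ring fused to a lactone ring forms the core of `c1(C(=O)O)cc2c(c[c:1]([c:2](-[c:6]3[cH:3]ccc[c:4]3[F:5])[cH:8]2)O)oc1=O`, compound P, and a second benzene ring hangs from that core on the single bond C6-C2. The lactone ring carries a carboxylic acid on the carbon beside its carbonyl. Around C6-C2 of compound P, C1 bears a hydroxy group, C8 bears a hydrogen, C4 bears a fluorine and C3 bears a hydrogen.

B: OrbMol v2 (a neural network potential) gave both energies and geometries. My drawing has two benzene rings meeting at the single bond C9-C13: `[c:13]1([cH:14]cc(F)c[c:12]1F)-[c:9]1[c:15](ccc(F)[cH:11]1)[O:16]c1ccc(S(=O)(Nc2ncns2)=O)cc1C#N`, compound Q. The ring of C13 holds a second fluorine further round, and the ring of C9 holds a fluorine on the carbon beside C11. Next to the axis of compound Q, C12 bears a fluorine, C14 bears a hydrogen, C15 bears an ether oxygen and C11 bears a hydrogen. That ether leads to a further benzene ring, which holds a cyano group and a sulfonamide, and the sulfonamide nitrogen carries a thiadiazole ring.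

A: Two naphthalene units joined by a single bond make up `c1(O)c[cH:17][c:20]([c:24](c1)O)-[c:18]1[cH:22]c(-c2cc(-c3ccc(O)cc3O)c3c(c2O)c(ccc3)OC)c(c2c(cc[cH:23][c:21]12)OC)O`, compound R. Each unit carries a hydroxy group, a methoxy group and a dihydroxyphenyl ring. The bond that turns here is C18-C20, which ties one naphthalene to its dihydroxyphenyl ring, while the bond between the naphthalene units stays out of this step. Next to the axis of compound R, C21 belongs to a fused ring, C22 bears a hydrogen, C24 bears a hydroxy group and C17 bears a hydrogen. In each the step is a biaryl-type turn through the plane.

B: How do the barriers rank across the set?

A: Energies are gas-phase electronic energy, counted from the starting minimum. The computation returns a 6.8 kcal/mol barrier for compound P and a 12.5 kcal/mol barrier for compound Q. On the last path it locates a saddle point 18.5 kcal/mol above the start for compound R. One starting conformer of each molecule was followed. End minus start of compound P is 0.0 kcal/mol, too little to call one the lower. The step of compound Q ends 1.6 kcal/mol above its start. The end minus the start of compound R is 0.3 kcal/mol, too little to call one the lower.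

B: From the lowest barrier to the highest the order is compound P, compound Q, compound R. What do the rings of the first drawing do on the way over?

A: The twist of one ring against the other of compound P moves from about 55° through 0° in the transition state to about 55°. At the saddle point C4 of compound P faces C8 and C3 faces C1. On the edge where C4 of compound P faces C8, the closest contact at the transition state is F5···H8 at 1.94 Å.

B: And the rings of the second drawing?

A: The twist about C9-C13 of compound Q is about 60° at the start, 10° in the transition state and about 65° at the end. In the flat form of compound Q C15 lines up with C14, and C11 with C12. Where C15 of compound Q passes C14, O16···H14 closes to 2.12 Å at the saddle. The potential was built to copy ωB97M-V/def2-TZVPD.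

B: Then the third drawing, with its dihydroxyphenyl ring turning against the naphthalene?

A: The angle between the two ring planes of compound R goes from about 75° at the start to 14° at the saddle point and to about 70° at the end. At the saddle point C21 of compound R faces C17 and C22 faces C24. Where C21 of compound R passes C17, H23···H17 closes to 1.65 Å at the transition state.

B: Does each molecule have a single path over the top?

A: Each molecule has a single located saddle point here, and more may exist.

B: And what can we take from the gaps between the barriers?

A: These are different molecules, so a gap in barrier need not come from the axis alone.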